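How high is the barrier for `C1(C(=C(c2ccccc2)c2c1cccc2)[C:2](=O)[O-:9])=O.[CH3:8][Br:4]>>c1ccc2c(c1)C(c1ccccc1)=C(C2=O)[C:2]([O:9][CH3:8])=O.[Br-:4]`, and how long are O9-C8 and C8-Br4 in the transition state?

On seeing these structures, the forecaster thought that an anion and a neutral polar molecule would attract each other strongly. The forecaster reasoned that the electronic energy of the transition state should therefore lie close to that of the separated molecules. The forecaster judged that this carboxylate would be a relatively weak nucleophile because its charge would be shared between two oxygens and, it mistakenly thought, drawn into the conjugated ring system, though resonance in fact spreads the charge only over those two oxygens. It reasoned that the large ring system would stabilise the anion and that this would cost some nucleophilicity. The electronic energy of the transition state should then stand somewhat above the isolated molecules. The forecaster reasoned that joining two molecules into one would lose translational and rotational entropy and that this loss would add to the free energy. The barrier should then be the sum of those two costs.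

The forecaster argued that the reaction should release energy because the ester bond to methyl should be strong and bromide should be a very stable anion. It reasoned that the stabilised carboxylate would reduce this driving force. That should make the transition state somewhat early. The forecaster pictured C8-Br4 stretched from its reactant length and O9-C8 long compared with the product.

Now look at what the drawing itself gives you. The substrate has a five-membered ring that bears a ring ketone, a phenyl group and the carboxylate group. O9 of that carboxylate group carries the negative charge, and in the bromomethane C8 carries Br4. Two bonds change as drawn: O9-C8 forms and C8-Br4 breaks, so the products are a methyl ester and bromide.

What happens here is a displacement of halide from an alkyl halide by a carboxylate.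

Now for the calculation.

Behind energies and coordinates stands OrbMol v2 (a neural network potential).

Gas-phase free energy (1 atm, 298 K, Grimme's treatment of low modes) is meant, measured from the isolated molecules, except where stated.

Across the step as drawn, the computation finds a reaction energy of -4.5 kcal/mol between the isolated, relaxed molecules of both sides. So how high is the transition state? The step has a 14.4 kcal/mol barrier. The blind forecast of 13.0 kcal/mol for the barrier proved 1.4 kcal/mol too low. The path started from one initial conformer.

Next, look inside the transition state. GFN2-xTB provided the Wiberg bond orders and the charges. The saddle point has a bond order of 0.33 for O9-C8 in the transition state and a bond order of 0.56 for C8-Br4. Within the carboxylate group, the same structure has a bond order of 1.40 for C2-O9. As for charge, the substrate has given up charge at the transition state, and the bromomethane has taken up charge at the transition state.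

Now to the lengths you asked about, bond by bond. Take the bond that breaks. The reactant has C8-Br4 measuring 1.97 Å in the path's first minimum, and the saddle point has C8-Br4 measuring 2.39 Å at the saddle. The guess of 2.32 Å for C8-Br4 was 0.07 Å too short.

Then take the bond that forms. The product has O9-C8 measuring 1.44 Å at the product end of the path, and the saddle point has O9-C8 at 2.01 Å in the transition structure. The guess of 2.03 Å for O9-C8 came out 0.02 Å too long. The potential approximates ωB97M-V with def2-TZVPD.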